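`COC(=O)Oc1cccc([C:3]#[N+:9][S-:5])c1.C[CH:8]=[CH2:1]`

Start with the drawing. C3 is the carbon of the nitrile sulfide unit, and it carries a benzene ring with a methyl carbonate group meta to it. C3 is joined to N9, which has a formal plus charge, and N9 is joined to S5, which has a formal minus charge. The partner is propene: C1 is its bare methylene end, and C8 carries the methyl group and one hydrogen.

`COC(=O)Oc1cccc([C:3]#[N+:9][S-:5])c1.C[CH:8]=[CH2:1]>>COC(=O)Oc1cccc([C:3]2=[N:9][S:5][C@@H:8](C)[CH2:1]2)c1`

As drawn, from left to right, this step is a 1,3-dipolar cycloaddition of a nitrile sulfide to an alkene.

Reading across the arrow, two bonds form: C3-C1 and S5-C8. The atoms C3, N9, S5, C8 and C1 then make up a five-membered ring, so the product is a ring compound with the aryl group still on C3 and the methyl group still on C8. C3-N9 is drawn triple on the left and double on the right. C1-C8 drops to a single bond.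

The saddle point and the minima on both sides were optimised at B3LYP-D3(BJ)/def2-SVP, and every other level here is a single point on those structures. That leaves three open questions. How high is the barrier at the geometry's own level? What barrier does each single point give? What happens to the reaction energy across those levels?

Unless something else is named, an energy here is an electronic energy at B3LYP-D3(BJ)/def2-SVP in the gas phase, and a barrier is counted from the separated molecules.

The geometry's own level gives a barrier of 4.3 kcal/mol in electronic energy above the separated molecules at B3LYP-D3(BJ)/def2-SVP in the gas phase. The first single point yields a barrier of 4.3 kcal/mol in electronic energy above the separated molecules at B3LYP-D3(BJ)/6-31G(d)//B3LYP-D3(BJ)/def2-SVP in the gas phase. Next is a pair of single points with one functional and two basis sets. The first of the pair gives a barrier of 9.6 kcal/mol in electronic energy above the separated molecules at ωB97X-D/6-311+G(d,p)//B3LYP-D3(BJ)/def2-SVP in the gas phase. The second of the pair has a barrier of 10.4 kcal/mol in electronic energy above the separated molecules at ωB97X-D/def2-TZVP//B3LYP-D3(BJ)/def2-SVP in the gas phase. The fourth single point comes out with a barrier of 8.9 kcal/mol in electronic energy above the separated molecules at ωB97M-V/def2-TZVP//B3LYP-D3(BJ)/def2-SVP in the gas phase. The fifth single point yields a barrier of 10.3 kcal/mol in electronic energy above the separated molecules at M06-2X/def2-TZVP//B3LYP-D3(BJ)/def2-SVP in the gas phase.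

Now the reaction energies, taking the levels in that order again. The geometry's own level gives a reaction energy in electronic energy between the separate, relaxed molecules of the two sides at B3LYP-D3(BJ)/def2-SVP in the gas phase that comes to -46.1 kcal/mol. The first single point has a reaction energy in electronic energy between the separate, relaxed molecules of the two sides at B3LYP-D3(BJ)/6-31G(d)//B3LYP-D3(BJ)/def2-SVP in the gas phase that comes to -47.0 kcal/mol. The pair with two basis sets gives a reaction energy in electronic energy between the separate, relaxed molecules of the two sides at ωB97X-D/6-311+G(d,p)//B3LYP-D3(BJ)/def2-SVP in the gas phase that comes to -50.8 kcal/mol, and then a reaction energy in electronic energy between the separate, relaxed molecules of the two sides at ωB97X-D/def2-TZVP//B3LYP-D3(BJ)/def2-SVP in the gas phase that comes to -50.4 kcal/mol. The fourth single point yields a reaction energy in electronic energy between the separate, relaxed molecules of the two sides at ωB97M-V/def2-TZVP//B3LYP-D3(BJ)/def2-SVP in the gas phase that comes to -53.7 kcal/mol. The fifth comes out with a reaction energy in electronic energy between the separate, relaxed molecules of the two sides at M06-2X/def2-TZVP//B3LYP-D3(BJ)/def2-SVP in the gas phase that comes to -47.9 kcal/mol.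

Back to the barrier, this time as a shift for each single point against the geometry's own level, in that order once more.

For the first single point, in electronic energy in the gas phase, the change from B3LYP-D3(BJ)/def2-SVP to B3LYP-D3(BJ)/6-31G(d)//B3LYP-D3(BJ)/def2-SVP moves the barrier, counted from the separated molecules, by 0.0 kcal/mol, which counts as about the same. For the pair, in electronic energy in the gas phase, the change from B3LYP-D3(BJ)/def2-SVP to ωB97X-D/6-311+G(d,p)//B3LYP-D3(BJ)/def2-SVP raises the barrier, counted from the separated molecules, by 5.3 kcal/mol. Its partner comes next: in electronic energy in the gas phase, the change from B3LYP-D3(BJ)/def2-SVP to ωB97X-D/def2-TZVP//B3LYP-D3(BJ)/def2-SVP raises the barrier, counted from the separated molecules, by 6.1 kcal/mol. For the fourth single point, in electronic energy in the gas phase, the change from B3LYP-D3(BJ)/def2-SVP to ωB97M-V/def2-TZVP//B3LYP-D3(BJ)/def2-SVP raises the barrier, counted from the separated molecules, by 4.6 kcal/mol. For the fifth, in electronic energy in the gas phase, the change from B3LYP-D3(BJ)/def2-SVP to M06-2X/def2-TZVP//B3LYP-D3(BJ)/def2-SVP raises the barrier, counted from the separated molecules, by 6.0 kcal/mol.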